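Before any barrier is believed, what does the drawing itself settle? The step as drawn is `N#Cc1cccc([N:6]=[N+:2]=[N-:5])c1.C1CC1[C:9]#[CH:1]>>N#Cc1cccc(-[n:6]2[n:2][n:5][cH:1][c:9]2C2CC2)c1`. N6 of the azide carries the benzene ring, and that ring also bears a cyano group at the meta position. N5, at the other end of the azide, carries no substituent. In the alkyne, C9 carries the cyclopropyl ring and C1 carries a hydrogen. Two bonds form, N6-C9 and N5-C1, and they close a five-membered ring in which the cyclopropyl group stands on C9, beside N6. As drawn, from left to right, this step is a 1,3-dipolar cycloaddition of an azide to an alkyne.

Two things remain open. How high is the barrier of this step, and how far does that number differ from one level to another? The geometry has to be pinned down first: the saddle point and the minima on both sides were optimised at B3LYP-D3(BJ)/def2-SVP, and each other level here is a single point on those geometries. The level is B3LYP-D3(BJ)/def2-SVP in the gas phase, the energies are given in electronic energy and a barrier is counted from the separated molecules, unless something else is named.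

What, then, is the starting figure? The calculation finds a 12.4 kcal/mol barrier at B3LYP-D3(BJ)/def2-SVP in the gas phase, in electronic energy, above the separated molecules. And what lies between the two sides of the drawing? Between them stands a -70.2 kcal/mol reaction energy at B3LYP-D3(BJ)/def2-SVP in the gas phase, in electronic energy, between the separate, relaxed molecules of the two sides.

Take the basis set first, with the functional unchanged: what comes out? On those geometries the calculation yields a 15.6 kcal/mol barrier at B3LYP-D3(BJ)/def2-TZVP//B3LYP-D3(BJ)/def2-SVP in the gas phase, in electronic energy, above the separated molecules. With B3LYP-D3(BJ)/def2-SVP as the reference, B3LYP-D3(BJ)/def2-TZVP//B3LYP-D3(BJ)/def2-SVP gives a barrier, counted from the separated molecules, that is 3.2 kcal/mol higher, in electronic energy in the gas phase. For the two sides it gives a -62.8 kcal/mol reaction energy at B3LYP-D3(BJ)/def2-TZVP//B3LYP-D3(BJ)/def2-SVP in the gas phase, in electronic energy, between the separate, relaxed molecules of the two sides.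

What happens with a change of functional, keeping the first basis set? Here the saddle point carries a 16.7 kcal/mol barrier at ωB97X-D/def2-SVP//B3LYP-D3(BJ)/def2-SVP in the gas phase, in electronic energy, above the separated molecules. With B3LYP-D3(BJ)/def2-SVP as the reference, ωB97X-D/def2-SVP//B3LYP-D3(BJ)/def2-SVP gives a barrier, counted from the separated molecules, that is 4.3 kcal/mol higher, in electronic energy in the gas phase. The two sides are separated by a -77.6 kcal/mol reaction energy at ωB97X-D/def2-SVP//B3LYP-D3(BJ)/def2-SVP in the gas phase, in electronic energy, between the separate, relaxed molecules of the two sides.

And that same functional on the second basis set? On the same geometries the answer is a 20.0 kcal/mol barrier at ωB97X-D/def2-TZVP//B3LYP-D3(BJ)/def2-SVP in the gas phase, in electronic energy, above the separated molecules. With B3LYP-D3(BJ)/def2-SVP as the reference, ωB97X-D/def2-TZVP//B3LYP-D3(BJ)/def2-SVP gives a barrier, counted from the separated molecules, that is 7.6 kcal/mol higher, in electronic energy in the gas phase. Its figure for the two sides is a -70.2 kcal/mol reaction energy at ωB97X-D/def2-TZVP//B3LYP-D3(BJ)/def2-SVP in the gas phase, in electronic energy, between the separate, relaxed molecules of the two sides.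

One level remains, with a functional and a basis set of its own. What does it say of this saddle point? It assigns a 19.0 kcal/mol barrier at M06-2X/6-311+G(d,p)//B3LYP-D3(BJ)/def2-SVP in the gas phase, in electronic energy, above the separated molecules. For the two sides it has a -70.1 kcal/mol reaction energy at M06-2X/6-311+G(d,p)//B3LYP-D3(BJ)/def2-SVP in the gas phase, in electronic energy, between the separate, relaxed molecules of the two sides. With B3LYP-D3(BJ)/def2-SVP as the reference, M06-2X/6-311+G(d,p)//B3LYP-D3(BJ)/def2-SVP gives a barrier, counted from the separated molecules, that is 6.6 kcal/mol higher, in electronic energy in the gas phase.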